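`Cl[C:5]1=[CH:4][CH:3]=[CH:2]CC1.N#C[C:1]#[CH:8]`

We begin with the ring of six atoms in which the bonds change: C5, C4, C3 and C2 of the diene, then C8 and C1 of the alkyne. Let us put the chloro reaction on the board as drawn: `Cl[C:5]1=[CH:4][CH:3]=[CH:2]CC1.N#C[C:1]#[CH:8]>>N#C[C:1]1=[CH:8][C@@H:2]2CC[C@@:5]1(Cl)[CH:4]=[CH:3]2`. Two bonds form, C5-C1 at one end of the diene and C2-C8 at the other. Around the ring, C5-C4 and C3-C2 drop to single bonds, and C4-C3 rises to a double bond. C1-C8 is a triple bond in `C#CC#N` and a double bond in the product.

Now the one change. Next to the chloro diene, `Cl[C:5]1=[CH:4][CH:3]=[CH:2]CC1`, we write the cyano diene, `N#C[C:5]1=[CH:4][CH:3]=[CH:2]CC1`. The alkyne stays as it is, and so does everything else in the diene. The group that varies stands on C5, an atom that gains a bond. C1, the other end of that new bond, carries a cyano group in both members.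

What does this exchange do to the barrier? Does anything differ at C5 and along C5-C1 at the transition state? And where does each step end?

We take the barrier to begin with. Energies are given in electronic energy at ωB97M-V/def2-TZVP//B3LYP-D3(BJ)/def2-SVP in the gas phase and a barrier is counted from the separated molecules, unless something else is named. The calculation finds that going from the cyano member to the chloro member lowers the barrier in electronic energy above the separated molecules at ωB97M-V/def2-TZVP//B3LYP-D3(BJ)/def2-SVP in the gas phase by 2.7 kcal/mol, from 23.2 kcal/mol to 20.5 kcal/mol.

Let us turn to the two transition states, and for this we need one convention: by bond order is meant the Wiberg bond order in the IAO basis, by charge the IAO charge, at B3LYP-D3(BJ)/def2-SVP. As for their position on the path, the transition state is early in both members. The group sits on C5, and the bond to look at now is C5-C1. How does it stand against C2-C8 in each member? At the transition state of the chloro member, C2-C8 is further along than C5-C1, and at the transition state of the cyano member, C2-C8 is further along than C5-C1.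

How evenly do the two bonds change? In the optimised structures, the synchronicity at the transition state of the chloro member, 0.52, is smaller than that at the transition state of the cyano member, 0.58.

We stay at the changed atom and read its charge: the charge on C5 at the transition state of the cyano member, -0.01 e, is more negative than that at the transition state of the chloro member, 0.03 e. Across the forming bond, C1 carries -0.10 e on C1 at the transition state of the chloro member, beside -0.08 e on C1 at the transition state of the cyano member. At the other end of the ring, with C2 and C8 in view, the two members are about the same in the mean share of their change in bond order that the two forming bonds have made, the charge on C2 and the charge on C8, all at the transition state.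

Then the end of the step, with both products in hand: the reaction energy in electronic energy between the separate, relaxed molecules of the two sides at ωB97M-V/def2-TZVP//B3LYP-D3(BJ)/def2-SVP in the gas phase for the cyano member, -49.4 kcal/mol, is higher than that for the chloro member, -53.0 kcal/mol.

One look remains, at the barriers from the calculation that supplies the geometries: the barrier in electronic energy above the separated molecules at B3LYP-D3(BJ)/def2-SVP in the gas phase for the chloro member, 12.1 kcal/mol, is lower than that for the cyano member, 15.5 kcal/mol.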